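Bonds to make and break, straight off the drawing: `C/[CH:4]=[CH:6]/[CH:3]=[CH:5]/COC/[CH:7]=[CH:9]/C(F)(F)F>>C[C@@H:4]1[CH:6]=[CH:3][C@@H:5]2COC[C@@H:7]2[C@H:9]1C(F)(F)F`. Two bonds form, C4-C9 and C5-C7. Nothing breaks outright. C4-C6, C3-C5 and C9-C7 drop to single bonds, and C6-C3 rises to a double bond. Tally for myself: three carbon-carbon double bonds go in, one comes out, and two new single bonds appear between carbons that start out apart. No atom is gained or lost, so this is an isomerisation of one molecule.

Who is who in the reactant? The chain C4, C6, C3, C5 is a conjugated diene, with double bonds at C4-C6 and C3-C5 and a single bond at C6-C3 between them. Its end C4 carries a methyl group. Its other end C5 carries a methylene that leads through the ether oxygen to a second methylene on C7. C7 is double-bonded to C9, and C9 carries the trifluoromethyl group. All three double bonds are drawn trans. Diene and alkene belong to the same molecule, so this is an intramolecular Diels-Alder step: the diene ends C4 and C5 meet the alkene carbons C9 and C7.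

What comes out? C5 and C7 each hold one methylene of the linker, so C5-C7 closes a five-membered ring of C5, methylene, oxygen, methylene and C7. C4-C9 closes the second ring, a six-membered carbocycle of C4, C6, C3, C5, C7 and C9. The two rings share C5-C7, so the product is a fused bicycle. The one remaining double bond stands at C6-C3, in the six-membered ring. C4 keeps the methyl group and C9 keeps the trifluoromethyl group, now on neighbouring ring carbons. C4, C5, C7 and C9 are the four stereocentres of the product as drawn, each with one hydrogen.

The saddle point between these two minima has the cis shape. How high is it?

No structure was relaxed in a solvent: each number there rests on single points at the gas-phase geometries and is set against the gas phase; energies are electronic, at B3LYP-D3(BJ)/def2-SVP, the barrier counted from the minimum at the reactant end of the path; 0.5 kcal/mol or less counts as about the same. The calculation gives this ring closure a barrier of 19.4 kcal/mol in the gas phase. For acetonitrile, the conductor-like model leaves the barrier unchanged to the tenth of a kcal/mol; SMD raises it by 0.4 kcal/mol: both count as about the same as in the gas phase. For toluene, the conductor-like model leaves the barrier unchanged to the tenth of a kcal/mol; SMD raises it by 0.3 kcal/mol: both count as about the same as in the gas phase. In the conductor-like model the barrier comes out about the same in acetonitrile and in toluene: 0.0 kcal/mol apart. Charges are IAO charges. The labelled atoms are the six carbons C4, C6, C3, C5, C7 and C9 as drawn: C4-C9 and C5-C7 form, C6-C3 rises to a double bond, and C4-C6, C3-C5 and C9-C7 drop to single bonds. Signs aside, the labelled atoms bear about as much charge at the transition state as at the reactant end of the path. In every 100 steps computed alike whose labelled atoms bear about as much charge, signs aside, at the transition state, acetonitrile in the conductor-like model lowers the barrier in 47, raises it in 18 and leaves it about the same in 35: this step belongs to the 35 with about the same barrier; in SMD acetonitrile leaves this step's barrier about the same.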